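`C[C-:4](C)[N+:8]#[CH:7].N#CC[N:1]=[CH2:9]`

Both reactions use the same partner, `[CH2:9]=[N:1]CC#N`, with its methylene carbon C9 double-bonded to N1 and a cyanomethyl group on N1. The other molecule keeps the same core in both as well: C4 carries two methyl groups and is bound to N8, which has a triple bond to C7. The reaction as drawn for the hydrogen member is `C[C-:4](C)[N+:8]#[CH:7].N#CC[N:1]=[CH2:9]>>C[C:4]1(C)[N:8]=[CH:7][CH2:9][N:1]1CC#N`. Two bonds form, C7-C9 and C4-N1, while C7-N8 drops to a double bond and C9-N1 drops to a single bond. The product, `CC1(C)N=CCN1CC#N`, has a five-membered ring. The ethyl member is drawn the same way, from `CCC#[N+][C-](C)C` to `CCC1=NC(C)(C)N(CC#N)C1`.

One thing differs: the group on C7, hydrogen in one member and ethyl in the other. That group sits directly on an atom that gains a bond, while C4, the other atom of that molecule that gains a bond, lies two bonds away from C7, across N8.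

Anyone planning this ring closure has plain questions. What does swapping hydrogen for ethyl do to the barrier? How long is the new bond at the changed carbon in each member? Does the change reach across N8 to C4 and the second new bond? And where does each reaction end?

For the energies, the level is ωB97M-V/def2-TZVP//B3LYP-D3(BJ)/def2-SVP in the gas phase, the energies are given in electronic energy and a barrier is counted from the separated molecules, unless something else is named. Turning to the barrier itself, going from the hydrogen member to the ethyl member lowers the barrier in electronic energy above the separated molecules at ωB97M-V/def2-TZVP//B3LYP-D3(BJ)/def2-SVP in the gas phase by 2.1 kcal/mol, from -0.8 kcal/mol to -2.9 kcal/mol.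

Next come the transition states, and for these charges are IAO charges and bond orders are Wiberg bond orders in the IAO basis, at B3LYP-D3(BJ)/def2-SVP. The transition state is early in both members. Look at the new bond on the changed carbon: C7-C9 at the transition state of the ethyl member, 2.27 Å, is longer than that bond at the transition state of the hydrogen member, 2.19 Å. The changed carbon itself is the next place to look, and in the calculation the charge on C7 at the transition state of the hydrogen member, -0.11 e, is more negative than that at the transition state of the ethyl member, 0.03 e. Across N8 stands C4, and the charge on C4 at the transition state of the ethyl member, 0.12 e, is more negative than that at the transition state of the hydrogen member, 0.15 e. The other new bond starts from that carbon, and C4-N1 at the transition state of the hydrogen member, 2.62 Å, is shorter than that bond at the transition state of the ethyl member, 2.71 Å. For the two reacting atoms of the shared molecule, the two members are about the same in the charge on C9 and the charge on N1, all at the transition state.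

Where each reaction ends is a separate matter, and there the reaction energy in electronic energy between the separate, relaxed molecules of the two sides at ωB97M-V/def2-TZVP//B3LYP-D3(BJ)/def2-SVP in the gas phase for the ethyl member, -72.3 kcal/mol, is lower than that for the hydrogen member, -69.3 kcal/mol. A second reading of the barriers comes from the calculation that produced the structures: the barrier in electronic energy above the separated molecules at B3LYP-D3(BJ)/def2-SVP in the gas phase for the ethyl member, -6.7 kcal/mol, is lower than that for the hydrogen member, -4.3 kcal/mol.

Does the barrier go along with the C4-N1 distance at the transition state?

In this pair the lower barrier in electronic energy above the separated molecules at ωB97M-V/def2-TZVP//B3LYP-D3(BJ)/def2-SVP in the gas phase goes with the longer C4-N1 distance at the transition state.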